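A: Take the reaction as drawn, `c1cc([C@H:1]2[CH:9]=[CH:4][CH2:7]2)co1>>c1cc(/[CH:1]=[CH:9]\[CH:4]=[CH2:7])co1`, and start with the groups on the labelled carbons. C1 carries a furan ring, joined through a ring carbon that is not bonded to the oxygen. C1 also carries one hydrogen and is the stereocentre of the reactant. C9 and C4 each carry one hydrogen, and C7 is a methylene carbon with two.

B: So C1 is the one labelled atom with a group other than hydrogen?

A: Yes. C9 stands next to it on one side and C7 on the other.

B: What ring do they make?

A: The reactant is a cyclobutene, a four-membered carbon ring with one double bond. The furan, a five-membered ring, is attached to it as a substituent.

B: Where is the double bond, counted from C1?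

A: Between C9 and C4, so C1 and C7 are both allylic carbons. The bond C1-C7 joins these two and lies opposite the double bond in the ring.

B: And the right-hand side?

A: An open chain of C1, C9, C4 and C7, with the furan ring still on C1 and C7 as the terminal methylene. The link between C1 and C7 is gone, and the ring has opened. The chain has double bonds at C1-C9 and C4-C7, with a single bond at C9-C4.

B: What is left of the stereochemistry?

A: C1 is a double-bond carbon in the product, and the stereocentre is gone. The double bond C1-C9 is drawn cis, with the furan ring and C4 on one side.

B: Does the furan ring change?

A: Its bonds are drawn alike on both sides. In the product, the furan ring, C1-C9 and C4-C7 make one unbroken run of alternating double and single bonds.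

B: So one bond breaks and three change their order. What does that cost?

A: Energies are electronic, at B3LYP-D3(BJ)/def2-SVP; the barrier is counted from the minimum at the reactant end of the path; each number in a solvent rests on single points at the gas-phase geometries and is set against the gas phase; 0.5 kcal/mol or less counts as about the same. For the break of C1-C7 the calculation finds a barrier of 35.5 kcal/mol in the gas phase.

B: In the conductor-like model acetonitrile lowers the barrier by 0.3 kcal/mol and toluene lowers it by 0.2 kcal/mol: both count as about the same as in the gas phase.

A: In SMD acetonitrile raises the barrier by 0.3 kcal/mol and toluene raises it by 0.5 kcal/mol: both count as about the same as in the gas phase.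

B: Between the conductor-like model and SMD the barrier differs most for toluene: by 0.7 kcal/mol, SMD's being the higher.

A: By charge is meant the IAO charge.

B: The labelled atoms are C1, the ring carbon bearing the furan ring, C9 and C4, the two carbons of the ring double bond, and C7, the methylene carbon; C1-C7 breaks, C1-C9 rises to a double bond, C4-C7 rises to a double bond and C9-C4 drops to a single bond.

A: The labelled atoms bear about as much charge, whatever its sign, at the transition state as at the reactant end of the path.

B: In every 100 steps computed alike whose labelled atoms bear about as much charge, signs aside, at the transition state, acetonitrile in the conductor-like model lowers the barrier in 51, raises it in 16 and leaves it about the same in 33: this step belongs to the 33 with about the same barrier; in SMD acetonitrile leaves this step's barrier about the same.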